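In the reaction `CS[C:3](=[S:1])[O:5][C@:7](C)(C(C)=O)[CH3:2]>>CS[C:3]([SH:1])=[O:5].CC(=O)[C:7](C)=[CH2:2]`, the carbon C7 bears four groups: the oxygen O5, an acetyl group, a spectator methyl group and the methyl carbon C2, which carries H2 among its three hydrogens. O5 links C7 to the thiocarbonyl carbon C3, which also bears a methylthio group and is double-bonded to the sulfur S1. As drawn, from left to right, this step is a Chugaev elimination. The reactant `CS[C:3](=[S:1])[O:5][C:7](C)([CH3:2])C(C)=O` is a methyl xanthate ester of a tertiary alcohol, and the carbon that bears the oxygen stands next to a ketone carbonyl. The chain of reacting atoms runs from S1 through C3, O5 and C7 to C2 and its hydrogen H2, and no second reagent is drawn. The hydrogen H2 leaves C2 and ends on S1: the C2-H2 bond breaks and the H2-S1 bond forms. The C7-O5 bond breaks as well, and one molecule gives two. The C2-C7 bond rises to a double bond, the O5-C3 bond rises to a double bond, and the C3-S1 bond drops to a single bond. At the saddle point the reacting atoms S1, C3, O5, C7, C2 and H2 form a ring of six atoms, with the acetyl carbonyl group s-cis to the forming C2-C7 double bond. The methylthio group on C3, the acetyl group and the spectator methyl group on C7 hold no bond that changes. The two fragments are the thiol `CS[C:3](=[O:5])[SH:1]`, with a new carbonyl group at C3 and a new sulfur-hydrogen bond at S1, and the enone `C=C(C)C(C)=O`, whose new carbon-carbon double bond stands next to the acetyl group. Both barriers are electronic energies in the gas phase, counted from the reactant at its lowest located minimum, on geometries from B3LYP-D3(BJ)/def2-SVP. At B3LYP/def2-SVP this step's barrier is 29.9 kcal/mol, at B3LYP-D3(BJ)/def2-SVP 29.7 kcal/mol: a move by -0.2 kcal/mol. Its class, 94 steps computed alike, has a median of -0.5 kcal/mol for that change, with eight of ten from -1.6 kcal/mol to +0.8 kcal/mol: this step lies inside that span. The class's median move, -0.5 kcal/mol, is small: what counts on a next step of this class computed alike is the allowance: the barrier at B3LYP/def2-SVP with the median added came within 1.3 kcal/mol of the barrier at B3LYP-D3(BJ)/def2-SVP in eight of ten or more of these steps. For this step too the sum came within the allowance: 29.4 kcal/mol, 0.3 kcal/mol from its barrier at B3LYP-D3(BJ)/def2-SVP; with nothing added the two barriers lie 0.2 kcal/mol apart; this step is one of the 94 steps counted. B3LYP-D3(BJ)/def2-SVP puts this step's barrier too low: on the same geometries ωB97M-V/def2-TZVP gives 37.7 kcal/mol.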